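What could be seen before any calculation, and what could not? The forecaster had the drawn molecules, `C=[CH2:8]` and `C[C:2]([NH2:5])=O`, and the list of bonds that change. It had no length, no energy and no bond order. As drawn, C8 carries H8 on one molecule, and C2 carries N5 next to a carbonyl oxygen on the other. C2-H8 forms and N5-C8 forms, while C8-H8 breaks and C2-N5 breaks, and the products are `CC=O` and `C=CN`. The four reacting atoms make a ring of four atoms at the saddle point.

The forecaster reasoned that an exchange of four bonds across so tight a ring between two closed-shell neutral molecules would have no easy route. It reasoned that the orbitals could not align in such an array. The forecaster thought that the nitrogen shares its electrons with the carbonyl group, and that this sharing would be lost as the bond to C2 stretches. It thought both breaking bonds should be strong, and that the new bonds would repay them only in part. From a step expected to cost energy, the forecaster inferred a very high barrier. It also expected a late transition state, with the hydrogen stretched away from C8, and with the nitrogen expected within bonding reach of C8 but still long of its final distance.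

What has to be known next? To begin with, who is who: partner A is `C=[CH2:8]`, which bears C8 and H8, and partner B is `C[C:2]([NH2:5])=O`, which bears C2 and N5. Then the geometry of the ring. How far has the hydrogen moved from its carbon? The optimised structures show a C8-H8 distance of 1.09 Å at the reactant end of the path and a C8-H8 distance of 1.30 Å at the transition state. The forecast of 1.42 Å for C8-H8 came out 0.12 Å too long, which counts as a hit. And how close has the nitrogen come? The saddle point has an N5-C8 distance of 1.50 Å, to be set beside an N5-C8 distance of 1.39 Å at the product end of the path. On this contact, the blind forecast of 1.95 Å for N5-C8 at the transition state came out 0.45 Å too long.

Distances alone leave open how far each bond has changed, and that needs a definition: by bond order is meant the Wiberg bond order in the IAO basis, by charge the IAO charge, at B3LYP-D3(BJ)/def2-SVP. With it, N5-C8 has covered 77% of the way to its product bond order at the transition state, whereas C2-H8 has covered 27% of the way to its product bond order. For the two breaking bonds, C8-H8 has covered 39% of the way to its product bond order and C2-N5 has covered 43% of the way to its product bond order. Does the path have separate phases? Along the path the bonds change in one stage. Over the whole ring, on average the four forming and breaking bonds stand at 47% of their change in bond order at the transition state. As to where the saddle point lies between the two sides, the blind forecast that the transition state would be late does not hold: the transition state is central.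

What does it cost to get there? A convention comes before any energy: what follows is electronic energy at ωB97M-V/def2-TZVP on geometries from B3LYP-D3(BJ)/def2-SVP in the gas phase wherever nothing else is named, with each barrier counted from the separated molecules. Where is the energy spent? In the calculation, the 59.3 kcal/mol of electronic energy to distort partner A, the 28.0 kcal/mol of electronic energy to distort partner B and the electronic interaction energy of -9.8 kcal/mol between them add up to the barrier of 77.5 kcal/mol in electronic energy above the separated molecules at B3LYP-D3(BJ)/def2-SVP in the gas phase. How much does the answer depend on the method? With the saddle point and the minima on both sides kept as optimised at B3LYP-D3(BJ)/def2-SVP, the barrier in electronic energy above the separated molecules in the gas phase comes to 77.5 kcal/mol at B3LYP-D3(BJ)/def2-SVP, 83.9 kcal/mol at M06-2X/def2-TZVP and 85.3 kcal/mol at ωB97M-V/def2-TZVP. Against the last of these values, the blind forecast of 82.0 kcal/mol for the barrier in electronic energy above the separated molecules at ωB97M-V/def2-TZVP//B3LYP-D3(BJ)/def2-SVP in the gas phase came out 3.3 kcal/mol too low.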